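In `O=C1CC[N+:3](=[CH2:4])[N-:7]1` the ring nitrogen N7 bears the negative formal charge and stands next to the ring carbonyl group. Its neighbour N3 bears the positive formal charge and holds a double bond to the methylene carbon C4, which carries two hydrogens. The carbonyl carbon and two ring methylene groups complete the five-membered ring of this molecule. The partner `Fc1cc(F)cc([C:2]#[CH:8])c1` is a terminal alkyne: C2 carries a phenyl ring with two fluorines, and C8 carries one hydrogen. The reacting ends of the ring molecule are C4 and N7, linked through N3, and the reacting ends of the alkyne are C2 and C8. Each end of the ring molecule must find one alkyne carbon, and two orientations are open. Both products hold a new five-membered ring that shares the nitrogen pair with the old ring.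

One path joins the methylene carbon to the bare alkyne carbon and puts the substituted carbon at nitrogen: `O=C1CC[N+:3](=[CH2:4])[N-:7]1.Fc1cc(F)cc([C:2]#[CH:8])c1>>O=C1CC[N:3]2[CH2:4][CH:8]=[C:2](c3cc(F)cc(F)c3)[N:7]12`. Here C4-C8 and N7-C2 form. The other path reverses the pairing and puts the substituted carbon at carbon: `O=C1CC[N+:3](=[CH2:4])[N-:7]1.Fc1cc(F)cc([C:2]#[CH:8])c1>>O=C1CC[N:3]2[CH2:4][C:2](c3cc(F)cc(F)c3)=[CH:8][N:7]12`. Here C4-C2 and N7-C8 form. On each path C4-N3 drops to a single bond, and the alkyne triple bond becomes a double bond. Each path is treated as a single step from the same two starting molecules.

The forecaster reasoned that the frontier orbitals of the alkyne would concentrate on the bare carbon C8. It reasoned that the two fluorines should let the filled orbital of the ring molecule take the lead. That orbital was expected to be largest on N7. The forecaster argued that matching large coefficients should pair N7 with C8 and C4 with C2. It also judged that the aryl group would sit more comfortably beside the plain methylene C4 than beside N7 with its carbonyl group. The forecaster expected that the substituted carbon at carbon path would have the lower barrier. The forecaster expected that this path would lie below the other by a clear gap.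

Unless something else is named, an energy here is an electronic energy at ωB97M-V/def2-TZVP on geometries from B3LYP-D3(BJ)/def2-SVP in the gas phase and a barrier is counted from the separated molecules. On the order of the two paths, the blind forecast that the substituted carbon at carbon path would have the lower barrier does not hold: the barrier in electronic energy above the separated molecules at ωB97M-V/def2-TZVP//B3LYP-D3(BJ)/def2-SVP in the gas phase on the substituted carbon at nitrogen path, 8.4 kcal/mol, is lower than that on the substituted carbon at carbon path, 9.6 kcal/mol. The blind forecast of 2.5 kcal/mol for the gap by which the substituted carbon at carbon path would lie below the other, both barriers taken in electronic energy above the separated molecules at ωB97M-V/def2-TZVP//B3LYP-D3(BJ)/def2-SVP in the gas phase, came out 3.7 kcal/mol too large. In the calculation, the substituted carbon at nitrogen path is favoured over the substituted carbon at carbon path, of the paths computed: the barrier in electronic energy above the separated molecules at ωB97M-V/def2-TZVP//B3LYP-D3(BJ)/def2-SVP in the gas phase of the substituted carbon at nitrogen path lies 1.2 kcal/mol below that of the substituted carbon at carbon path.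

The two forming bonds can now be followed to the saddle point on each path. The charges are IAO charges and the bond orders are of Wiberg's kind, in the IAO basis, at B3LYP-D3(BJ)/def2-SVP. The transition state is early in both paths. Taking the pairs of new bonds one path at a time, C4-C8 is further along than N7-C2 at the transition state of the substituted carbon at nitrogen path. Turning to the other path, at the transition state of the substituted carbon at carbon path, N7-C8 and C4-C2 are about equally far along. One number expresses this balance, and the synchronicity at the transition state of the substituted carbon at carbon path, 0.96, is larger than that at the transition state of the substituted carbon at nitrogen path, 0.58. The two paths are about the same in the mean share of their change in bond order that the two forming bonds have made and the charge on C4, all at the transition state.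

The charges on the nitrogen end and on the alkyne carbons remain to compare. The charge on N7 at the transition state of the substituted carbon at carbon path, -0.27 e, is more positive than that at the transition state of the substituted carbon at nitrogen path, -0.31 e. At the alkyne carbons, the calculation has C8 with a charge of -0.24 e at the transition state of the substituted carbon at nitrogen path and C2 with a charge of 0.00 e. Against these stand C2 with a charge of -0.10 e at the transition state of the substituted carbon at carbon path and C8 with a charge of -0.15 e.

Beyond the saddle points lie the two products, and the reaction energy in electronic energy between the separate, relaxed molecules of the two sides at ωB97M-V/def2-TZVP//B3LYP-D3(BJ)/def2-SVP in the gas phase on the substituted carbon at nitrogen path, -58.4 kcal/mol, is higher than that on the substituted carbon at carbon path, -60.2 kcal/mol. One more pair of barriers stands beside those above: the barrier in electronic energy above the separated molecules at B3LYP-D3(BJ)/def2-SVP in the gas phase on the substituted carbon at nitrogen path, 2.6 kcal/mol, is lower than that on the substituted carbon at carbon path, 5.8 kcal/mol.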